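`CCC[C:5]#[N+:4][S-:9].CNC(=O)[CH:1]=[CH2:8]>>CCC[C:5]1=[N:4][S:9][CH2:8][C@H:1]1C(=O)NC`

`COC(=O)C[C:5]#[N+:4][S-:9].CNC(=O)[CH:1]=[CH2:8]>>CNC(=O)[C@H:1]1[C:5](CC(=O)OC)=[N:4][S:9][CH2:8]1`

The two reactions shown share their class: either one, taken from left to right as drawn, is a 1,3-dipolar cycloaddition of a nitrile sulfide to an alkene.

The propyl member and the (methoxycarbonyl)methyl member differ in one group, the one on C5: a propyl group in the propyl member, a (methoxycarbonyl)methyl group in the (methoxycarbonyl)methyl member. The left-hand side of each reaction holds two separate molecules. One is the nitrile sulfide, with the atom chain C5-N4-S9, a triple bond C5-N4, a formal positive charge on N4 and a formal negative charge on S9. The other is the alkene, with the double bond C1-C8; C1 carries a methylamide group and C8 is a methylene end. The right-hand side holds one molecule, a five-membered ring of C5, N4, S9, C8 and C1, with no formal charges. Two bonds are new there: C5-C1 and S9-C8. C5-N4 is drawn as a double bond on the right-hand side, and C1-C8 drops to a single bond. No bond is gone outright. The varied group stands directly on C5, an atom whose bonds change: on the left-hand side on the carbon of the triple bond, on the right-hand side on the ring carbon bonded to N4 and C1. In the (methoxycarbonyl)methyl member a methylene carbon links the ester group to C5.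

A reaction energy is, for both members, the difference between the separate, relaxed molecules of the two sides, left-hand side subtracted from right-hand side; a difference of 1.0 kcal/mol or less is too close to call; above that, the lower reaction energy is the more negative or less positive one; only the level changes; the reaction energies stay electronic and in the gas phase; the same structures, those optimised at B3LYP-D3(BJ)/def2-SVP, are used at both levels. The reaction energies at B3LYP-D3(BJ)/def2-SVP are -45.5 kcal/mol (the propyl member) and -51.8 kcal/mol (the (methoxycarbonyl)methyl member): a difference of 6.3 kcal/mol, and the (methoxycarbonyl)methyl member lies lower. At ωB97M-V/def2-TZVP, -51.3 kcal/mol is computed as the reaction energy of the propyl member, -57.4 kcal/mol as that of the (methoxycarbonyl)methyl member; the (methoxycarbonyl)methyl member's reaction energy is the lower of the two, by 6.1 kcal/mol. The difference, the (methoxycarbonyl)methyl member's reaction energy less the propyl member's, is itself a reaction energy: that of a formal exchange, the (methoxycarbonyl)methyl member's reaction run forwards and the propyl member's run backwards. As the level changes, the propyl member's reaction energy shifts by -5.8 kcal/mol, the (methoxycarbonyl)methyl member's by -5.6 kcal/mol; with its sign, the difference is -6.3 kcal/mol before and -6.1 kcal/mol after the change, 0.2 kcal/mol apart. Within the class (1,131 counted pairs from 621 reactions), one reaction energy shifts by 7.4 kcal/mol and a pair's difference by 0.5 kcal/mol (median sizes); in eight pairs out of ten the difference changes by 1.1 kcal/mol at most; 879 pairs can be ranked at B3LYP-D3(BJ)/def2-SVP, and at ωB97M-V/def2-TZVP the ranking is unchanged in 798, reversed in none and lost, as too close, in 81; that count includes this pair. In the case of one more pair from this class, the difference at ωB97M-V/def2-TZVP can be put equal to the one at B3LYP-D3(BJ)/def2-SVP, a rule that is off by 1.1 kcal/mol or less eight times out of ten; in 798 of the 879 ranked pairs the lower member stays the same; one reaction energy alone shifts by 7.4 kcal/mol in the median, at least double the 0.5 kcal/mol of a difference; the accuracy of either level is not what these counts test. In this pair the difference changes by 0.2 kcal/mol, within the rule's 1.1 kcal/mol; and the (methoxycarbonyl)methyl member keeps the lower reaction energy from B3LYP-D3(BJ)/def2-SVP to ωB97M-V/def2-TZVP.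

How often such an estimate holds was counted on some computed cases of the class; for further cases it may hold less often.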